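Start with what hangs on the reacting atoms, straight from the drawing: `COC(=O)[C:8](/[CH:2]=[N:4]/C(C)C)=[N+:9]=[N-:7]>>COC(=O)[c:8]1[cH:2][n:4](C(C)C)[n:7][n:9]1`. As drawn, from left to right, this step is a ring closure of an alpha-diazoimine to a 1,2,3-triazole. C8 carries the methyl ester group, C2 carries one hydrogen, and N4 carries the isopropyl group. The left-hand molecule is an open chain. C8 stands between the ester carbon and C2, and it is double-bonded to N9, which in turn is double-bonded to the terminal N7. N9 has the formal plus charge and N7 has the formal minus charge. C2 is the imine carbon, double-bonded to N4. The right-hand molecule is a neutral five-membered ring of two carbons and three nitrogens, running C8, C2, N4, N7, N9 and back to C8. The one new bond is N4-N7: it joins the imine nitrogen to the terminal nitrogen of the diazo unit, and this closes the ring. No bonded pair on the left comes apart on the right. Writing the ring with alternating double bonds, C2-C8 rises to a double bond and N4-C2 drops to a single bond. In that same drawing, the diazo carbon's double bond to its nitrogen appears as a single bond.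

Each reaction energy is taken between the reactant and the product, each at its lowest located minimum; one set of geometries, optimised at B3LYP-D3(BJ)/def2-SVP, serves both levels; the comparison is of electronic energies in the gas phase. This step's reaction energy is -19.8 kcal/mol at M06-2X/def2-TZVP and -22.0 kcal/mol at ωB97M-V/def2-TZVP: the reaction energy shifts by -2.2 kcal/mol. For this class (92 counted steps), shifts run from -2.9 kcal/mol to -1.8 kcal/mol in eight cases of ten, with a median of -2.4 kcal/mol; this step is among those counted and lies inside that span. For a further step of this class, the class's rule gives its reaction energy at ωB97M-V/def2-TZVP as the one at M06-2X/def2-TZVP less 2.4 kcal/mol; the margin is 0.6 kcal/mol, as far as that span reaches from the median; the margin tells how well the one level can stand in for the other in this class, not how accurate either is. Worked on this step, -19.8 kcal/mol less 2.4 kcal/mol makes -22.2 kcal/mol; the value computed at ωB97M-V/def2-TZVP is -22.0 kcal/mol; 0.2 kcal/mol apart, inside the margin.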